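The forecaster could see the two structures and the bonds that change, along with the level and the medium; it could see no number of the calculation. The reaction as drawn is `C/[N:7]=[N+:5](\C)[N-:6]C(=O)C(F)(F)F.N#CC[C:8]#[CH:3]>>C[N:7]1[N:5](C)[N:6](C(=O)C(F)(F)F)[CH:3]=[C:8]1CC#N`. As drawn, from left to right, this step is a 1,3-dipolar cycloaddition of an azimine to an alkyne. Partner A is `C/[N:7]=[N+:5](\C)[N-:6]C(=O)C(F)(F)F`, which bears N5, N6 and N7, and partner B is `[CH:3]#[C:8]CC#N`, which bears C3 and C8.

In partner A, N5 carries the formal positive charge and a methyl group. N7 is joined to N5 by a double bond and bears the other methyl group. N6 carries the formal negative charge and the trifluoroacetyl group. In partner B the triple bond joins C8 to the terminal carbon C3, and C8 bears the cyanomethyl group. In the product, N6-C3 and N7-C8 are new bonds that close a five-membered ring of N5, N6, N7, C3 and C8. C3 and C8 are joined by a double bond there, and N7-N5 drops to a single bond.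

The forecaster reasoned that an azimine is a less stabilised dipole than an azide. It expected a barrier below that of an azide-alkyne addition. The forecaster thought that the cyano group would act only inductively through the methylene carbon. It expected the terminal carbon C3 to carry the larger orbital coefficient. The forecaster reasoned that N6-C3 should be the more advanced of the two new bonds. It expected N7-C8 to trail at the substituted carbon because overlap should be reduced there. The forecaster expected the ring to be only partly formed at the transition state and judged that this point would be central on the path.

The separate partners offer the starting point for the calculation. Partner A has the HOMO of partner A at -7.0 eV at B3LYP-D3(BJ)/def2-SVP and the LUMO of partner A at -2.3 eV at B3LYP-D3(BJ)/def2-SVP. Partner B has the HOMO of partner B at -8.1 eV at B3LYP-D3(BJ)/def2-SVP and the LUMO of partner B at 0.0 eV at B3LYP-D3(BJ)/def2-SVP. The gap from the HOMO of partner B to the LUMO of partner A at B3LYP-D3(BJ)/def2-SVP, 5.8 eV, is smaller than the gap from the HOMO of partner A to the LUMO of partner B at B3LYP-D3(BJ)/def2-SVP, 7.0 eV.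

The next question is how much energy the ring closure involves. Energies are given in electronic energy at ωB97M-V/def2-TZVP//B3LYP-D3(BJ)/def2-SVP in the gas phase, unless something else is named, and a barrier is counted from the separated molecules. The ring closure as a whole comes with a reaction energy of -62.8 kcal/mol in electronic energy between the separate, relaxed molecules of the two sides at ωB97M-V/def2-TZVP//B3LYP-D3(BJ)/def2-SVP in the gas phase. The way there crosses a 10.8 kcal/mol barrier in electronic energy above the separated molecules at ωB97M-V/def2-TZVP//B3LYP-D3(BJ)/def2-SVP in the gas phase. The blind forecast of 14.0 kcal/mol for the barrier in electronic energy above the separated molecules at ωB97M-V/def2-TZVP//B3LYP-D3(BJ)/def2-SVP in the gas phase lies 3.2 kcal/mol over the calculated value.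

The geometry of the saddle point comes next, starting from the terminal carbon. The optimised structure has N6-C3 at 2.10 Å at the transition state. The forecast of 2.15 Å for N6-C3 is 0.05 Å longer than the calculated value and counts as a hit. The bond to the substituted carbon C8 shows N7-C8 at 2.17 Å. The forecast of 2.35 Å for N7-C8 is 0.18 Å longer than the calculated value. N6-C3 at the transition state, 2.10 Å, is shorter than N7-C8, 2.17 Å. For scale, the ring at the product end of the path has N7-C8 at 1.40 Å at the product end of the path and N6-C3 at 1.43 Å.

How far the bonding has changed is a matter of bond orders. Bond orders are Wiberg bond orders in the IAO basis and charges are IAO charges, at B3LYP-D3(BJ)/def2-SVP. The bond order of N7-C8 at the transition state, 0.34, and that of N6-C3, 0.33, are about the same. Within the two partners the calculation finds an N7-N5 bond order of 1.35 at the transition state, an N5-N6 bond order of 1.22 and a C8-C3 bond order of 2.47. The two partners themselves carry a net charge of 0.00 e on partner A at the transition state and a net charge of 0.00 e on partner B at the transition state. N7-C8 stands at 30% of its change in bond order at the transition state, and N6-C3 stands at 33% of its change in bond order. The two forming bonds have made 31% of their change in bond order on average. At the transition state, N6-C3 and N7-C8 are about equally far along, with a synchronicity of 0.96 at the transition state. Along the path the bonds change in one stage. The blind forecast that the transition state would be central does not hold: the saddle point is early.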